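Notes to self, starting with the groups as drawn: `C[C:1](=[O:9])[O:3][CH2:2][CH2:8]C(F)(F)C(F)(F)F>>C[C:1]([OH:9])=[O:3].FC(F)(F)C(F)(F)[CH:8]=[CH2:2]`.

The step drawn here, read from left to right, is an ester pyrolysis (syn elimination of an acid from a carboxylic or carbonic ester).

The reactant, `C[C:1](=[O:9])[O:3][CH2:2][CH2:8]C(F)(F)C(F)(F)F`, is an acetate ester with a fluorinated four-carbon chain on its alkoxy side. At the acid end, C1 carries a methyl group, a double bond to O9 and a single bond to O3. O3 is the ester oxygen and links C1 to C2. C2 is a methylene carbon: two hydrogens, O3 and C8. C8 is a methylene carbon as well, bearing H8, a second hydrogen, C2 and a pentafluoroethyl group. That group is a difluoromethylene carbon joined to C8 and ending in a trifluoromethyl group. All five fluorines sit on those two carbons; C1, C2 and C8 bear none. C8 is next to C2, so the hydrogen and the ester oxygen that part from the chain stand on neighbouring carbons.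

Six bonds change in this one molecule. H8-C8 breaks and C2-O3 breaks. H8-O9 forms, so the carbonyl oxygen of the ester takes up the hydrogen from the chain. C8-C2 rises to a double bond. O3-C1 rises to a double bond, and C1-O9 drops to a single bond. At the saddle point the reacting atoms form a ring of six atoms: C1, O9, H8, C8, C2 and O3. The methyl group on C1 and the pentafluoroethyl group on C8 take part in none of these changes.

Two molecules come out. One is acetic acid, `C[C:1](=[O:3])[OH:9]`, where O9 now bears the former H8 and C1 still bears its methyl group. The other is the fluorinated alkene `[CH2:2]=[CH:8]C(F)(F)C(F)(F)F`, where C8 now bears one hydrogen and the pentafluoroethyl group, and C2 bears two hydrogens at the end of the new double bond.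

Counted from the reactant at its lowest located minimum; in this class one molecule passes through the saddle point; all at B3LYP-D3(BJ)/def2-SVP in the gas phase, the geometries and harmonic frequencies too. The energy that vibrations keep at absolute zero, the zero-point energy, differs between starting point and saddle point: that difference is added. A correction of -4.6 kcal/mol leads from 45.1 kcal/mol in electronic energy to 40.5 kcal/mol with zero-point energy. 208 reactions counted for the class: a median correction of -4.7 kcal/mol, four in five between -5.1 kcal/mol and -4.2 kcal/mol. What to try on a further reaction of the class: take off 4.7 kcal/mol, allow a margin of 0.5 kcal/mol; at least four cases in five stayed inside that. For this reaction the median correction gives 40.4 kcal/mol, the computed barrier 40.5 kcal/mol: a gap of 0.1 kcal/mol, inside the margin.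

How often such an estimate holds was counted on some computed cases of the class; for further cases it may hold less often.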